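Bonds to make and break in `C1CC1[CH2:1][OH:3].C/[CH:2]=[N:4]/C>>C1CC1[CH:1]=[O:3].C[CH2:2][NH:4]C`: two hydrogens pass from the alcohol to the imine, as H1-C1 breaks and H1-C2 forms, and O3-H3 breaks and H3-N4 forms. The alcohol is cyclopropylmethanol, a three-membered carbon ring with a hydroxymethyl group on it. C1 is the carbinol carbon: it bears O3, H1, a second hydrogen and the ring, and O3 bears H3. The imine is built from acetaldehyde and methylamine: C2 bears a methyl group and one hydrogen, N4 bears a methyl group, and C2 and N4 are joined by a double bond. On the alcohol side, C1-O3 rises to a double bond, giving the aldehyde, with one hydrogen on C1. On the imine side, C2-N4 drops to a single bond, giving a secondary amine, with C2 now a methylene carbon and N4 now bearing a hydrogen.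

The numbers of 54 reactions of our own computing, each, as drawn, an uncatalysed transfer of two hydrogens from an alcohol to an imine, stand together on a card (a summary in numbers, counted over reactions of one class) of this reaction's class; they all pair an alkanol, a primary alcohol, or a secondary alcohol with a methyl group on the carbinol carbon, with an imine of formaldehyde, an N-methyl aldimine of another aldehyde or an imine of acetone; they have 7 to 11 non-hydrogen atoms in all. The level is ωB97M-V/def2-TZVP//B3LYP-D3(BJ)/def2-SVP in the gas phase, the energies are electronic, and a barrier counts from the separated molecules. Eight of ten barriers of the card lie between 28.1 kcal/mol and 31.3 kcal/mol; the median is 29.4 kcal/mol. The card's test on itself: each member is left out in turn and given the median of the others; the mean absolute error is 1.0 kcal/mol, and 85% of the estimates lie within two kcal/mol. This reaction's own estimate, made without it, is 29.4 kcal/mol. The barrier that the calculation finds for this reaction is 29.6 kcal/mol. The range of eight in ten of the card's barriers has this one inside it. The estimate stands 0.2 kcal/mol too low, which is smaller than the 1.0 kcal/mol that the card errs by on the mean. At the saddle point, for H1-C2 eight of ten of the card's reactions have 1.51 Å to 1.54 Å, the card estimates 1.53 Å, and the calculation gives 1.54 Å; for H3-N4 eight of ten of the card's reactions have 1.10 Å to 1.16 Å, the card estimates 1.14 Å, and the calculation gives 1.15 Å; for H1-C1 eight of ten of the card's reactions have 1.26 Å to 1.29 Å, the card estimates 1.28 Å, and the calculation gives 1.27 Å; for O3-H3 eight of ten of the card's reactions have 1.32 Å to 1.47 Å, the card estimates 1.38 Å, and the calculation gives 1.36 Å.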